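Let us start with what is on the board. `C[C@H:8]1[CH:3]=[C:9](c2ncco2)[CH2:1][C:2]1=[O:7]` has a methyl group on C8 and the carbonyl oxygen O7 on C2. C8 stands next to C2 on one side, and C1, a bare methylene, stands next to C2 on the other. The oxazole ring hangs on C9, and C9 carries the ring double bond to C3. The ring of this ketone has five atoms.

Now we read off which bonds must change, in `C[C@H:8]1[CH:3]=[C:9](c2ncco2)[CH2:1][C:2]1=[O:7]>>C/[CH:8]=[CH:3]\[C:9](c1ncco1)=[CH2:1].[C-:2]#[O+:7]`. C8-C2 breaks and C1-C2 breaks, and C2 leaves with O7 as carbon monoxide. C3-C9 drops to a single bond, while C8-C3 and C9-C1 each rise to a double bond and C2-O7 rises to a triple bond. What remains is a diene with the oxazole ring on C9.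

The bond list is the same on both paths. We have two starting structures, `C[C@H:8]1[CH:3]=[C:9](c2ncco2)[CH2:1][C:2]1=[O:7]` and `C[C@@H:8]1[CH:3]=[C:9](c2ncco2)[CH2:1][C:2]1=[O:7]`, and they differ only at the stereocentre C8, as mirror images, but either enantiomer can take either path. The fork lies in the alkene that C8-C3 becomes: the Z-alkene path ends at `C=C(/C=C\C)c1ncco1` and the E-alkene path ends at `C=C(/C=C/C)c1ncco1`.

From the structures alone, what should separate the two? The forecaster pictured one extrusion of carbon monoxide with two senses of rotation at C8. The forecaster reasoned that the methyl group would swing outward on the E-alkene path and inward on the Z-alkene path. An inward methyl group, the forecaster thought, would approach the oxazole ring on C9 and the hydrogens on C1, and that approach should already be felt at the transition state, but it was mistaken about the oxazole, which points away from that methyl group as the ketone ring opens. The forecaster argued that a weakly donating alkyl group would prefer the outward turn. Both effects should point the same way. The forecaster expected that the E-alkene path would have the lower barrier. It judged that the gap would be the size typical of a methyl group forced inward against such a neighbour.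

What follows is electronic energy at ωB97M-V/def2-TZVP on geometries from B3LYP-D3(BJ)/def2-SVP in the gas phase wherever nothing else is named, with each barrier counted from the reactant at its lowest located minimum. The blind forecast that the E-alkene path would have the lower barrier holds: the barrier in electronic energy above the reactant at its lowest located minimum at ωB97M-V/def2-TZVP//B3LYP-D3(BJ)/def2-SVP in the gas phase on the Z-alkene path, 59.7 kcal/mol, is higher than that on the E-alkene path, 54.3 kcal/mol. On the separation between the paths, the blind forecast of 4.0 kcal/mol for the gap by which the E-alkene path would lie below the other, both barriers taken in electronic energy above the reactant at its lowest located minimum at ωB97M-V/def2-TZVP//B3LYP-D3(BJ)/def2-SVP in the gas phase, came out 1.4 kcal/mol too small, which counts as a hit.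

Now the comparison goes up on the board in its own right. The E-alkene path is favoured over the Z-alkene path, of the paths computed, and the barrier in electronic energy above the reactant at its lowest located minimum at ωB97M-V/def2-TZVP//B3LYP-D3(BJ)/def2-SVP in the gas phase of the E-alkene path lies 5.4 kcal/mol below that of the Z-alkene path.

What can we say about the two saddle points themselves? Before we ask how far the bonds have come, a word on the yardstick: the charges are IAO charges and the bond orders are of Wiberg's kind, in the IAO basis, at B3LYP-D3(BJ)/def2-SVP. Take the Z-alkene path: C8-C2 and C1-C2 are about equally far along at the Z-alkene transition state. Across the pair, the synchronicity at the Z-alkene transition state, 0.96, is larger than that at the E-alkene transition state, 0.83. We put the breaking bonds of both paths next to each other, along with the atoms C8, C1 and C2, and the two paths are about the same in the mean share of their change in bond order that the two breaking bonds have made, the charge on C8, the charge on C1 and the charge on C2, all at the transition state.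

The two diene products differ in the geometry at C8-C3, and we compare the two sides of each reaction as well: the reaction energy in electronic energy between the separate, relaxed molecules of the two sides at ωB97M-V/def2-TZVP//B3LYP-D3(BJ)/def2-SVP in the gas phase on the E-alkene path, 25.9 kcal/mol, is lower than that on the Z-alkene path, 28.3 kcal/mol. One last comparison goes on the board: the barrier in electronic energy above the reactant at its lowest located minimum at B3LYP-D3(BJ)/def2-SVP in the gas phase on the Z-alkene path, 56.6 kcal/mol, is higher than that on the E-alkene path, 51.4 kcal/mol.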